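The chain `CC=[C:1]=[N:2][N:7]=C(C)C` has a carbon, C1, doubly bonded on one side to a carbon that bears a methyl group and on the other side to the nitrogen N2. N2 is singly bonded to a second nitrogen, N7, and N7 is doubly bonded to a carbon that bears two methyl groups. C1 and N7 are both neighbours of N2 and have no bond to each other.

What has to happen to reach `C/C=[C:1]1[N:2]=[N+:7]\1[C-](C)C`? The bond N7-C1 forms. C1, N2 and N7 are then joined in a ring of three atoms. As drawn, the double bond to the methyl-bearing carbon remains outside that ring, N7 carries a positive formal charge, and the carbon with the two methyl groups carries a negative one.

At which level were the structures found? The saddle point and the minima on both sides of it were optimised at B3LYP-D3(BJ)/def2-SVP in the gas phase. The two further levels are single points on those same structures.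

How are the energies counted? In what comes next, barriers are counted from the minimum at the reactant end of the path; unless something else is named they are given in electronic energy, in the gas phase, at B3LYP-D3(BJ)/def2-SVP.

What does leaving the level of the geometries do to the barrier of this ring closure? Taking the other levels by name, one after another: in electronic energy in the gas phase, the change from B3LYP-D3(BJ)/def2-SVP to M06-2X/def2-TZVP//B3LYP-D3(BJ)/def2-SVP moves the barrier, counted from the minimum at the reactant end of the path, by 0.3 kcal/mol, which counts as about the same.

And the remaining level? Here, in electronic energy in the gas phase, the change from B3LYP-D3(BJ)/def2-SVP to ωB97M-V/def2-TZVP//B3LYP-D3(BJ)/def2-SVP moves the barrier, counted from the minimum at the reactant end of the path, by 0.2 kcal/mol, which counts as about the same.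

How high is the barrier itself at each of the three? The optimisation yields a barrier of 43.7 kcal/mol in electronic energy above the minimum at the reactant end of the path at B3LYP-D3(BJ)/def2-SVP in the gas phase. A single point on the same structures gives a barrier of 43.4 kcal/mol in electronic energy above the minimum at the reactant end of the path at M06-2X/def2-TZVP//B3LYP-D3(BJ)/def2-SVP in the gas phase. The other single point comes out as a barrier of 43.9 kcal/mol in electronic energy above the minimum at the reactant end of the path at ωB97M-V/def2-TZVP//B3LYP-D3(BJ)/def2-SVP in the gas phase.

Where does the ring with its two formal charges lie relative to the open chain? The level of the geometries has a 30.0 kcal/mol reaction energy in electronic energy between the minima at the two ends of the path at B3LYP-D3(BJ)/def2-SVP in the gas phase. Next in the same order of levels stands a 28.8 kcal/mol reaction energy in electronic energy between the minima at the two ends of the path at M06-2X/def2-TZVP//B3LYP-D3(BJ)/def2-SVP in the gas phase. For the third level the calculation finds a 31.8 kcal/mol reaction energy in electronic energy between the minima at the two ends of the path at ωB97M-V/def2-TZVP//B3LYP-D3(BJ)/def2-SVP in the gas phase.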